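`CO[C:8](=[CH2:7])[CH-:4][N+:5]#[C:6]c1ccccc1`

Note to self: start with what hangs where. C7 is the methylene end of a carbon-carbon double bond, and its partner C8 carries a methoxy group. C8 is also joined to C4, a carbon with one hydrogen and a formal negative charge. C4 is bonded to N5, which has the formal positive charge and a triple bond to C6, and C6 carries the phenyl ring. So C7 and C6 are the two ends of a chain of five atoms: C7, C8, C4, N5, C6.

The reaction as drawn: `CO[C:8](=[CH2:7])[CH-:4][N+:5]#[C:6]c1ccccc1>>CO[C:8]1=[CH:4][N:5]=[C:6](c2ccccc2)[CH2:7]1`

The step drawn here, read from left to right, is a 1,5-electrocyclisation of a C-vinyl nitrile ylide.

Reading the right-hand side: C6-C7 forms, and the chain closes to a five-membered ring of C8, C4, N5, C6 and C7. C4-C8 rises to a double bond. C8-C7 drops to a single bond. C6-N5 is drawn triple on the left and double on the right. The methoxy group stays on C8, the phenyl ring stays on C6, and the product carries no formal charges.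

The saddle point and the minima on both sides were optimised at B3LYP-D3(BJ)/def2-SVP. Every other level below is a single point on those structures. How high is the saddle point above the ylide? How far does that number differ from one level to the next? And how much energy separates the closed ring from the ylide at each of them?

Unless something else is named, barriers are counted from the reactant at its lowest located minimum and given in electronic energy, in the gas phase, at B3LYP-D3(BJ)/def2-SVP. For this ring closure the calculation has a barrier that comes to 12.5 kcal/mol above the reactant at its lowest located minimum, in electronic energy at B3LYP-D3(BJ)/def2-SVP in the gas phase. The single points come next, and I keep their order all the way down. The opening one gives a barrier that comes to 12.4 kcal/mol above the reactant at its lowest located minimum, in electronic energy at B3LYP/6-31G(d)//B3LYP-D3(BJ)/def2-SVP in the gas phase. The second brings a barrier that comes to 13.9 kcal/mol above the reactant at its lowest located minimum, in electronic energy at M06-2X/def2-TZVP//B3LYP-D3(BJ)/def2-SVP in the gas phase. The third has a barrier that comes to 12.9 kcal/mol above the reactant at its lowest located minimum, in electronic energy at ωB97X-D/def2-TZVP//B3LYP-D3(BJ)/def2-SVP in the gas phase.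

Now the closed ring against the ylide. The optimised structures yield a reaction energy that comes to -42.2 kcal/mol between the reactant and the product, each at its lowest located minimum, in electronic energy at B3LYP-D3(BJ)/def2-SVP in the gas phase. The opening single point has a reaction energy that comes to -43.0 kcal/mol between the reactant and the product, each at its lowest located minimum, in electronic energy at B3LYP/6-31G(d)//B3LYP-D3(BJ)/def2-SVP in the gas phase. The second comes with a reaction energy that comes to -45.8 kcal/mol between the reactant and the product, each at its lowest located minimum, in electronic energy at M06-2X/def2-TZVP//B3LYP-D3(BJ)/def2-SVP in the gas phase. The third gives a reaction energy that comes to -47.2 kcal/mol between the reactant and the product, each at its lowest located minimum, in electronic energy at ωB97X-D/def2-TZVP//B3LYP-D3(BJ)/def2-SVP in the gas phase.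

Now the shifts in the barrier, each counted against the geometry's own level, in the same order. For the opening single point, in electronic energy in the gas phase, the change from B3LYP-D3(BJ)/def2-SVP to B3LYP/6-31G(d)//B3LYP-D3(BJ)/def2-SVP moves the barrier, counted from the reactant at its lowest located minimum, by 0.1 kcal/mol: the two values count as about the same. For the second, in electronic energy in the gas phase, the change from B3LYP-D3(BJ)/def2-SVP to M06-2X/def2-TZVP//B3LYP-D3(BJ)/def2-SVP raises the barrier, counted from the reactant at its lowest located minimum, by 1.4 kcal/mol. For the third, in electronic energy in the gas phase, the change from B3LYP-D3(BJ)/def2-SVP to ωB97X-D/def2-TZVP//B3LYP-D3(BJ)/def2-SVP moves the barrier, counted from the reactant at its lowest located minimum, by 0.4 kcal/mol: the two values count as about the same.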